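In the step `C[C@@H:7](/[N:8]=[CH:2]/O)[CH:5]=O>>C/[CH:7]=[N:8]\[C@H:2](O)[CH:5]=O`, two groups beside the reacting atoms catch the eye: a formyl group on C7 and a hydroxyl group on C2. Steps of two public data sets, computed anew, with the same pattern of forming, breaking and order-changing bonds between the same elements make up its class. C7 is a saturated carbon with four different partners: a methyl group, a hydrogen, the formyl carbon C5 and the nitrogen N8. It is drawn as a stereocentre. N8 carries no hydrogen; it is singly bonded to C7 and doubly bonded to C2. C2 holds the hydroxyl oxygen and one hydrogen. The reactant is therefore an imidic acid, with an aldehyde on the carbon attached to its nitrogen. C5 is the aldehyde carbon, bearing its own hydrogen and its doubly bonded oxygen. Across the arrow the formyl group has moved from C7, on one side of N8, to C2, on the other. C7-C5 breaks and C2-C5 forms. C7-N8 rises to a double bond, and C2-N8 drops to a single bond. The hydroxyl group stays on C2, the methyl group stays on C7, and the oxygen of the formyl group stays on C5. At the saddle point C2, C5, C7 and N8 form a ring of four atoms. The product is an imine with its double bond between C7 and N8, and the stereocentre is now C2, which bears the hydroxyl group, the formyl group, a hydrogen and N8. Geometries from B3LYP-D3(BJ)/def2-SVP; on them electronic energies in the gas phase, barriers from the minimum at the reactant end of the path. Between B3LYP/def2-SVP and B3LYP-D3(BJ)/def2-SVP this step's barrier moves by -0.7 kcal/mol: from 74.1 kcal/mol to 73.4 kcal/mol. The 135 steps of its class computed alike show -0.6 kcal/mol in the median for that change, eight of ten between -1.4 kcal/mol and +0.3 kcal/mol: this step lies inside that span. The barrier at B3LYP/def2-SVP with the class's median added came within 0.9 kcal/mol of the barrier at B3LYP-D3(BJ)/def2-SVP in eight of ten or more of these steps: allow for as much on a next step of the class. For this step the sum is 73.5 kcal/mol and the barrier at B3LYP-D3(BJ)/def2-SVP 73.4 kcal/mol: 0.1 kcal/mol apart, within the allowance; taken as it is, the barrier at B3LYP/def2-SVP misses that at B3LYP-D3(BJ)/def2-SVP by 0.7 kcal/mol; this step is itself among the 135 steps counted.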